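Swap the group on one end of a diene that adds across an aldehyde, and which feature of the transition state moves along with the barrier? I want that answered from five cases, and I start with the drawing. Here is the nitro case: `O=[N+]([O-])/[CH:2]=[CH:7]/[CH:1]=[CH2:3].Fc1ccc(C[CH:6]=[O:4])cc1>>O=[N+]([O-])[C@@H:2]1[CH:7]=[CH:1][CH2:3][O:4][C@@H:6]1Cc1ccc(F)cc1`.

The aldehyde, `[O:4]=[CH:6]Cc1ccc(F)cc1`, is the same in all five. Its carbonyl carbon is C6 and its oxygen is O4, and the fluorinated aryl ring hangs from C6 through a methylene. The diene runs C2, C7, C1, C3, with C3 as a bare methylene end. Two bonds form, C2-C6 and C3-O4, and the reacting atoms make a ring of six atoms at the transition state. Reading the product against the starting materials, C2-C7 drops to a single bond, C1-C3 drops to a single bond, C6-O4 drops to a single bond, and C7-C1 rises to a double bond. The labels do the same work in every member: C2, the end with the group, goes to the carbon C6, and the bare end C3 goes to the oxygen O4.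

What differs is one group, and it sits on C2, right on a reacting atom. The dienes are `[CH2:3]=[CH:1]/[CH:7]=[CH:2]/[N+](=O)[O-]` for the nitro member, `[CH2:2]=[CH:7][CH:1]=[CH2:3]` for the hydrogen member, `[CH2:3]=[CH:1]/[CH:7]=[CH:2]/C(F)(F)F` for the trifluoromethyl member, `[CH2:3]=[CH:1]/[CH:7]=[CH:2]/Cl` for the chloro member and `[CH2:3]=[CH:1]/[CH:7]=[CH:2]/C` for the methyl member. Sorted by the atom attached to C2, the trifluoromethyl and methyl members both present a carbon, the nitro member a nitrogen with a formal positive charge, and the chloro member a chlorine. In the hydrogen member C2 simply carries two hydrogens. In the other four members the group and the fluorinated aryl side chain end up on neighbouring ring carbons, C2 and C6, and both of those carbons are stereocentres in the drawn product. In the hydrogen member C6 is the one stereocentre.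

That leaves three things to ask. How high is the climb for each member? Does the reaction energy go along with it? And what do the two new bonds look like from one member to the next?

Start with the climb. What follows is electronic energy at ωB97M-V/def2-TZVP on geometries from B3LYP-D3(BJ)/def2-SVP in the gas phase, with each barrier counted from the separated molecules, wherever nothing else is named. For the pair I reach for at once, the barrier in electronic energy above the separated molecules at ωB97M-V/def2-TZVP//B3LYP-D3(BJ)/def2-SVP in the gas phase for the hydrogen member, 24.4 kcal/mol, is higher than that for the nitro member, 20.7 kcal/mol. The next pair to set side by side gives this: the barrier in electronic energy above the separated molecules at ωB97M-V/def2-TZVP//B3LYP-D3(BJ)/def2-SVP in the gas phase for the trifluoromethyl member, 22.8 kcal/mol, and that for the chloro member, 23.6 kcal/mol, are about the same. Then comes the methyl diene, with a barrier of 24.7 kcal/mol in electronic energy above the separated molecules at ωB97M-V/def2-TZVP//B3LYP-D3(BJ)/def2-SVP in the gas phase for the methyl member. Across the five dienes the calculation leaves a range of 4.0 kcal/mol between the lowest and the highest value of the barrier in electronic energy above the separated molecules at ωB97M-V/def2-TZVP//B3LYP-D3(BJ)/def2-SVP in the gas phase in the series.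

Now the product side of the step. The ring from the nitro diene comes with a reaction energy for the nitro member of -27.5 kcal/mol in electronic energy between the separate, relaxed molecules of the two sides at ωB97M-V/def2-TZVP//B3LYP-D3(BJ)/def2-SVP in the gas phase. The plain butadiene case gives a reaction energy for the hydrogen member of -28.5 kcal/mol in electronic energy between the separate, relaxed molecules of the two sides at ωB97M-V/def2-TZVP//B3LYP-D3(BJ)/def2-SVP in the gas phase. Next stands a reaction energy for the trifluoromethyl member of -26.4 kcal/mol in electronic energy between the separate, relaxed molecules of the two sides at ωB97M-V/def2-TZVP//B3LYP-D3(BJ)/def2-SVP in the gas phase. The chlorinated diene brings a reaction energy for the chloro member of -29.2 kcal/mol in electronic energy between the separate, relaxed molecules of the two sides at ωB97M-V/def2-TZVP//B3LYP-D3(BJ)/def2-SVP in the gas phase. Closing the ring from the methyl diene, the computed figure is a reaction energy for the methyl member of -26.6 kcal/mol in electronic energy between the separate, relaxed molecules of the two sides at ωB97M-V/def2-TZVP//B3LYP-D3(BJ)/def2-SVP in the gas phase.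

Does the reaction energy go along with the barrier here?

Among the five members, in two of the four pairs that differ in both, the lower barrier in electronic energy above the separated molecules at ωB97M-V/def2-TZVP//B3LYP-D3(BJ)/def2-SVP in the gas phase goes with the lower reaction energy between the separate, relaxed molecules of the two sides, in the other two with the higher: the two do not go one way together; in three further pairs the barrier differs though the reaction energy does not.

On to the two new bonds at the transition state. As a yardstick for how far a bond has come, bond orders are Wiberg bond orders in the IAO basis, at B3LYP-D3(BJ)/def2-SVP. The transition state is central in all five members. On average the two forming bonds stand at 42% of their change in bond order at the transition state of the nitro member, and on average the two forming bonds stand at 44% of their change in bond order at the transition state of the methyl member.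

How evenly do the two bonds change? I read a synchronicity of 0.99 at the transition state of the nitro member, a synchronicity of 0.91 at the transition state of the chloro member and a synchronicity of 0.91 at the transition state of the trifluoromethyl member. The remaining two dienes give a synchronicity of 0.88 at the transition state of the methyl member and a synchronicity of 0.83 at the transition state of the hydrogen member.

That brings me to the plain distances, the thing I can picture most easily from a drawing. The optimised structures have C2-C6 measuring 2.11 Å at the transition state of the nitro member, C2-C6 measuring 2.02 Å at the transition state of the hydrogen member and C2-C6 measuring 2.05 Å at the transition state of the methyl member. Alongside these come C2-C6 measuring 2.08 Å at the transition state of the chloro member and C2-C6 measuring 2.08 Å at the transition state of the trifluoromethyl member. The other new bond is C3-O4, between the bare methylene end and the aldehyde oxygen. In rising order of the length of C3-O4 at the transition state: the nitro member, 1.94 Å; the trifluoromethyl member, 1.98 Å, and the chloro member, 1.99 Å, and the methyl member, 2.01 Å, about the same; the hydrogen member, 2.06 Å.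

Does the barrier go along with the C3-O4 distance at the transition state?

Among the five members, in every pair that differs in both, the lower barrier in electronic energy above the separated molecules at ωB97M-V/def2-TZVP//B3LYP-D3(BJ)/def2-SVP in the gas phase goes with the shorter C3-O4 distance at the transition state; in two further pairs the barrier differs though that distance does not.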